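What can be read from the drawing alone? The reactant is `CC(=O)C(=O)CC(O)O`, with labels `C[C:4](C(=O)C[CH:3](O)O)=[O:6]`. C3 carries two hydroxyl groups, the hydrogen H3 and a methylene group. C4 is a ketone carbon: it bears a methyl group, the double bond to O6, and a second ketone carbon as neighbour. That second ketone carbon is joined through the methylene group to C3, so a link between C3 and C4 closes a carbocycle of four members. The product is `CC1(O)C(=O)CC1(O)O`.

Which bonds have to change? C3-C4 forms and O6-H3 forms, while C3-H3 breaks. C4-O6 drops to a single bond. The reacting atoms C3, C4, O6 and H3 form a ring of four atoms at the transition state.

What would one say with no number at hand? The forecaster reasoned that a hydrogen shift through so tight an arrangement should be costly, and that closing the small carbocycle would add to the cost. It thought the two hydroxyl groups on C3 would help H3 to leave toward O6, and it thought the neighbouring ketone would make C4 a readier partner. The forecaster concluded that these aids would soften the barrier but could not remove its penalty. As to sequence, the forecaster pictured C3 joining C4 with the bond to H3 still largely kept at the saddle point, and it expected the hydrogen to finish its move to O6 beyond the top. The forecaster inferred that the transition state would be late and that the path would run in two stages over a single saddle.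

Before any of this is tested, two conventions have to be known. For the energies: unless something else is named, an energy here is an electronic energy at B3LYP-D3(BJ)/def2-SVP in the gas phase, and a barrier is counted from the minimum at the reactant end of the path. For the bonds: charges are IAO charges and bond orders are Wiberg bond orders in the IAO basis.

Where do the four atoms stand at the top of the path? In the calculation, 54% into the stretch of the path in which the bonds change, the electronic energy at B3LYP-D3(BJ)/def2-SVP in the gas phase stands at 92.2 kcal/mol above the minimum at the reactant end of the path; C3-C4 is 2.10 Å long (bond order 0.34), O6-H3 is 1.28 Å long (0.29), C3-H3 is 1.56 Å long (0.20). The forecast that C3-H3 would still be largely kept at the saddle point does not hold. Does one of the three bonds stand apart there? At the transition state, C3-C4 is less advanced than C3-H3, and at the transition state, C3-C4 and O6-H3 are about equally far along.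

How high is that top as a barrier? The optimised path has a barrier in electronic energy above the minimum at the reactant end of the path at B3LYP-D3(BJ)/def2-SVP in the gas phase that comes to 92.2 kcal/mol. Does a second functional on the same geometries move it? That check returns a barrier in electronic energy above the minimum at the reactant end of the path at ωB97M-V/def2-TZVP//B3LYP-D3(BJ)/def2-SVP in the gas phase that comes to 93.4 kcal/mol. On the height, the blind forecast of 52.0 kcal/mol for the barrier in electronic energy above the minimum at the reactant end of the path at B3LYP-D3(BJ)/def2-SVP in the gas phase came out 40.2 kcal/mol too low.

Is this top near one end of the stretch? The blind forecast that the transition state would be late does not hold: judged by how far the bond changes have come, the transition state is central.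

What remains to be looked at is the product end: the new ring bond, the hydroxyl group on C4, and the distance of H3 from the carbon that it left. There, 97% into the stretch of the path in which the bonds change, the electronic energy at B3LYP-D3(BJ)/def2-SVP in the gas phase stands at 42.7 kcal/mol above the minimum at the reactant end of the path; C3-C4 is 1.99 Å long (bond order 0.75), O6-H3 is 0.97 Å long (0.84), C3-H3 is 2.31 Å long (0.00).

Do the changes fall into separate phases? Regarding the form of the path, the blind forecast that the path would run in two stages does not hold: along the path the bonds change in one stage. And which of the bonds at C3 moves ahead of the other? For that pair, the forecast that C3-C4 would change before C3-H3 along the path has the numbers leaning against it: they put C3-H3 ahead, though not by enough on every measure for a firm call.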